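How high is the barrier for `O=C1CC[N+:6](=[CH2:9])[N-:8]1.CC[C:5](C)=[CH2:3]>>CC[C@:5]1(C)[CH2:9][N:6]2CCC(=O)[N:8]2[CH2:3]1`, and what does its transition state look like?

On seeing these structures, the forecaster thought that the alkene was a plain one with no activating group, and it reasoned that ordinary orbital overlap would carry the reaction.

As drawn, from left to right, this step is a 1,3-dipolar cycloaddition of an azomethine imine to an alkene. Partner A is `[CH2:9]=[N+:6]1CCC(=O)[N-:8]1`, which bears N6, N8 and C9, and partner B is `[CH2:3]=[C:5](C)CC`, which bears C3 and C5.

Now read the drawing with me. Partner A is drawn as a five-membered ring with a carbonyl group. N6 in that ring carries the positive charge and holds the methylene carbon C9 by a double bond, and its neighbour N8 carries the negative charge. In partner B, C5 bears a methyl and an ethyl group and is double-bonded to the methylene carbon C3. Reading across the arrow, C9-C5 forms and N8-C3 forms, while C9-N6 drops to a single bond and C5-C3 drops to a single bond. The product as drawn holds two five-membered rings that share an edge.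

Back to the forecast. The forecaster reasoned that C5 would become a quaternary centre, and it expected the approach of C9 to that carbon to be hard. C9-C5 should therefore stay the longer of the two partial bonds. The forecaster expected C3 to be open to attack and N8 to be a good nucleophilic end, and that should make N8-C3 the shorter of the two. The forecaster concluded that these partial bonds would make the transition state central, midway between reactants and product. For the height, it reasoned that the electronic cost would be moderate, and it expected the joining of two molecules to add an entropic penalty.

Now to the calculation, one item at a time. The saddle point carries a single imaginary frequency of 384i cm-1, and along the path the bonds change in one stage. Of the stretching of the two forming bonds in the imaginary mode, C9-C5 makes up 66%, and of the stretching of the two forming bonds in the imaginary mode, N8-C3 makes up 34%.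

Start with the bond to C5. The optimised structure has a C9-C5 distance of 2.16 Å at the transition state. The forecast of 2.30 Å for C9-C5 proved 0.14 Å too long, which counts as a hit. Now the bond to C3, where the same structure has an N8-C3 distance of 2.23 Å. The forecast of 2.15 Å for N8-C3 proved 0.08 Å too short, which counts as a hit. The forecast that C9-C5 would be the longer of the two partial bonds does not hold, however: it is the shorter. Follow both bonds along the path and you arrive at a C9-C5 distance of 1.56 Å at the product end of the path and an N8-C3 distance of 1.44 Å.

Lengths are one measure, and a second one helps. The bond orders are of Wiberg's kind, in the IAO basis and the charges are IAO charges, at B3LYP-D3(BJ)/def2-SVP. On that measure the forming bonds show C9-C5 with a bond order of 0.40 at the transition state and N8-C3 with a bond order of 0.33. The two bonds drawn double in the reactants show C9-N6 with a bond order of 1.35 and C5-C3 with a bond order of 1.48. C9-C5 stands at 41% of its change in bond order, and N8-C3 stands at 33% of its change in bond order. On average the two forming bonds stand at 37% of their change in bond order, with a synchronicity of 0.89 at the transition state. On the place of the saddle point along the path, the blind forecast that the transition state would be central does not hold: the saddle point is early.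

What about charge passing between the partners? Partner A has taken up 0.03 e of charge at the transition state, and partner B has given up 0.03 e of charge at the transition state. The frontier orbitals of the separate molecules are worth a look as well. The gap from the HOMO of partner A to the LUMO of partner B at B3LYP-D3(BJ)/def2-SVP, 6.7 eV, is larger than the gap from the HOMO of partner B to the LUMO of partner A at B3LYP-D3(BJ)/def2-SVP, 5.0 eV.

One question remains, the one you opened with: how high? Unless something else is named, barriers are counted from the separated molecules and given in free energy (low modes after Grimme, 1 atm), in the gas phase, at ωB97M-V/def2-TZVP//B3LYP-D3(BJ)/def2-SVP. Over the whole step the calculation gives a reaction energy of -24.4 kcal/mol between the separate, relaxed molecules of the two sides, in free energy (low modes after Grimme, 1 atm) at ωB97M-V/def2-TZVP//B3LYP-D3(BJ)/def2-SVP in the gas phase. For the climb itself, with the saddle point and the minima on both sides kept as optimised at B3LYP-D3(BJ)/def2-SVP, the barrier in free energy (low modes after Grimme, 1 atm) above the separated molecules in the gas phase comes to 25.0 kcal/mol at B3LYP-D3(BJ)/def2-SVP, 24.5 kcal/mol at B3LYP-D3(BJ)/6-31G(d), 23.6 kcal/mol at PBE0-D3(BJ)/def2-SVP, 31.3 kcal/mol at ωB97X-D/def2-TZVP and 29.9 kcal/mol at ωB97M-V/def2-TZVP. The blind forecast of 30.0 kcal/mol for the barrier in free energy (low modes after Grimme, 1 atm) above the separated molecules at ωB97M-V/def2-TZVP//B3LYP-D3(BJ)/def2-SVP in the gas phase proved 0.1 kcal/mol too high, which counts as a hit.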